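What has to be made and broken in `FC(F)(F)c1cccc([N:1]=[N+:4]=[N-:3])c1.C[C:7]#[C:8]Br>>C[c:7]1[n:3][n:4][n:1](-c2cccc(C(F)(F)F)c2)[c:8]1Br`, and between which atoms?

Two bonds have to be made: N1-C8 and N3-C7. The step drawn here, read from left to right, is a 1,3-dipolar cycloaddition of an azide to an alkyne. Let us take the left side, which holds two molecules. The first, `[N-:3]=[N+:4]=[N:1]c1cccc(C(F)(F)F)c1`, is an aryl azide: a benzene ring that carries the azide chain and, meta to it, a trifluoromethyl group. The chain runs N1, N4, N3, with a formal plus charge on N4 and a formal minus charge on N3. The second molecule, `C[C:7]#[C:8]Br`, is a propyne with bromine on one of its two alkyne carbons. A triple bond joins these two carbons, C7 and C8.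

The right side holds one molecule, `C[c:7]1[n:3][n:4][n:1](-c2cccc(C(F)(F)F)c2)[c:8]1Br`. It is a triazole, a five-membered ring of three nitrogens and two carbons, and no ring atom carries a formal charge. No atom leaves either molecule, and no bond is lost outright: C8-C7 is a ring bond on the right, no longer triple. Now look at what the two new bonds join. N1 carries the benzene ring and C8 carries the bromine, and the new bond N1-C8 links these two atoms. N3 is the bare end of the azide chain and C7 carries the methyl group, and the new bond N3-C7 links those two.

The class is one in which two molecules become one; both reaction energies are taken between the separate, relaxed molecules of the two sides, the reactant side's energy being taken off the product side's; energies, geometries and harmonic frequencies alike come from B3LYP-D3(BJ)/def2-SVP, gas phase. A correction of +3.9 kcal/mol leads from this step's reaction energy of -70.6 kcal/mol in electronic energy to -66.7 kcal/mol with zero-point energy. Joining two molecules into one turns part of their free motion into vibrations; each vibration holds zero-point energy even at absolute zero, and the product side carries more of that energy. Class aside, over 22,029 computed steps in which two molecules become one, none larger than 28 non-hydrogen atoms, the median correction is +4.5 kcal/mol, four in five from +3.4 kcal/mol to +5.6 kcal/mol; for a similar step of a class not counted here: add 4.5 kcal/mol to its electronic reaction energy; margin 1.1 kcal/mol. That margin comes from the classes counted, most of them cycloadditions, and holds less often outside them. The 427 steps counted for this class have their median correction at +4.9 kcal/mol, and four in five of the corrections lie between +4.3 kcal/mol and +5.3 kcal/mol; this step's own correction lies under that range. The finer rule puts the reaction energy with zero-point energy of a further step of the class at its electronic reaction energy plus 4.9 kcal/mol, margin 0.6 kcal/mol (how far that range reaches from its median); it is the correction's spread that the margin measures: how accurate the reaction energy is at this level is another matter. On this step, by the count of molecules alone, -70.6 kcal/mol plus 4.5 kcal/mol gives -66.1 kcal/mol, 0.6 kcal/mol from the computed -66.7 kcal/mol: inside the count's margin of 1.1 kcal/mol. The class's rule on this step: -70.6 kcal/mol plus 4.9 kcal/mol gives -65.7 kcal/mol, 1.0 kcal/mol from the computed -66.7 kcal/mol, outside the class's margin of 0.6 kcal/mol; the nearer estimate is the coarser one.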